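In `Fc1ccccc1[C:9]#[CH:4].C[S:2][OH:5]>>C[S@:2](/[CH:4]=[CH:9]/c1ccccc1F)=[O:5]`, C9-H5 forms, C4-S2 forms and O5-H5 breaks. As drawn, from left to right, this step is a syn addition of a sulfenic acid to an alkyne over five centres, giving the vinyl sulfoxide. The alkyne is a benzene ring carrying C9, with fluorine on the neighbouring ring carbon. C9 is triple-bonded to C4, the end carbon, which bears one hydrogen. In the sulfenic acid, S2 carries a methyl group and O5, and O5 carries H5. H5 passes from O5 to C9. C9-C4, a triple bond in the alkyne, is a double bond in the product. In the sulfoxide, S2 bears the methyl group, C4 and O5, which is drawn as a doubly bonded oxygen with no hydrogen, and S2 is drawn as a stereocentre. C4 bears S2 and its own hydrogen, and C9 bears the ring and the former H5. S2 and the ring stand trans across the C9-C4 double bond. A barrier is counted from the separated molecules; every structure stays as optimised in the gas phase; a solvent model changes the energy alone; barriers are told in electronic energy, at B3LYP-D3(BJ)/def2-SVP. For this step the calculation gives a barrier of 8.8 kcal/mol in the gas phase and of 10.2 kcal/mol in a conductor-like polarizable continuum model of toluene: the change of medium shifts the barrier by +1.4 kcal/mol. Across the 338 steps counted in this class, this change of medium moves the barrier by +1.8 kcal/mol in the median; +1.4 kcal/mol to +2.1 kcal/mol covers eight of ten steps; this step belongs to those counted and lies at the lower edge of that span. Should a further step of the class come up, to get the barrier in the conductor-like model of toluene, add 1.8 kcal/mol to the one in the gas phase, plus or minus 0.4 kcal/mol (so far does the span reach from its median); no error of a continuum model is in that margin, only the spread of the shift. Taking this step as the case, 8.8 kcal/mol plus 1.8 kcal/mol is 10.6 kcal/mol; the barrier computed in the conductor-like model of toluene is 10.2 kcal/mol; the two lie 0.4 kcal/mol apart, inside the margin; without the 1.8 kcal/mol of the rule the gap is 1.4 kcal/mol.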